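Groups first, straight off the drawing: `Clc1cccc([C@@H:5]([CH3:1])[O:9][CH:6]=[O:4])c1>>Clc1cccc([CH:5]=[CH2:1])c1.[O:9]=[CH:6][OH:4]`. C5 is a secondary carbon bearing the meta-chlorophenyl ring and the ester oxygen O9. C1, next to it, is a methyl carbon, and H1 is one of its three hydrogens. The acyl part on O9 is a formyl group, C6 with its carbonyl oxygen O4.

The step drawn here, read from left to right, is an ester pyrolysis (syn elimination of an acid from a carboxylic or carbonic ester).

Left side: `[CH3:1][C@@H:5]([O:9][CH:6]=[O:4])c1cccc(Cl)c1`, one molecule, the formate ester of a secondary benzylic alcohol, with C5 as its one stereocentre. Right side: two molecules. `[CH2:1]=[CH:5]c1cccc(Cl)c1` is a styrene carrying chlorine meta to the vinyl group, and `[O:9]=[CH:6][OH:4]` is formic acid. New on the product side is H1-O4, the bond of the acid's hydroxyl group. Gone are H1-C1 and C5-O9: the methyl carbon gives up H1, and the ester oxygen parts from C5. C1-C5 rises to a double bond, the vinyl group of the styrene, and the stereocentre at C5 is gone with it. In the ester part the two oxygens swap roles: O9-C6 rises to a double bond and C6-O4 drops to a single bond. O9 ends as the acid's carbonyl oxygen. At the transition state the reacting atoms form a ring of six atoms.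

In this class one molecule becomes two; the geometries, the harmonic frequencies and the energies all come from one level, B3LYP-D3(BJ)/def2-SVP in the gas phase; both reaction energies are differences between the separate, relaxed molecules of the two sides, product side less reactant side; free energies are for ideal gases at 298.15 K, each species at 1 atm. For this step the calculation gives a reaction energy of 19.2 kcal/mol in electronic energy and of 5.3 kcal/mol in free energy: its correction is -13.9 kcal/mol. One molecule ends as two, so vibration has turned into free motion: the entropy term alone comes to -11.9 kcal/mol; the remaining -2.0 kcal/mol of the correction comes from zero-point energy and thermal enthalpy. Leaving the class aside and counting all 8,144 computed steps in which one molecule becomes two, none larger than 24 non-hydrogen atoms, the median of the corrections is -15.1 kcal/mol and four in five fall between -17.1 kcal/mol and -13.3 kcal/mol; a step of an unknown class can go by this: take 15.1 kcal/mol off its electronic reaction energy, give or take 2.0 kcal/mol. That margin comes from the steps counted, most of which lose a small molecule, and does not hold for every class: many steps that split a molecule take off about 18 kcal/mol. Counting this class alone, 226 steps give a median correction of -14.9 kcal/mol, four in five between -15.9 kcal/mol and -14.0 kcal/mol; the step told here stands over that range. Knowing the class sharpens the estimate: take 14.9 kcal/mol off the electronic reaction energy of a further step to reach the one in free energy, margin 1.0 kcal/mol, as far as that range reaches from the median; such a margin covers the correction alone and says nothing of how accurate either reaction energy is. On this step, by the count of molecules alone, 19.2 kcal/mol less 15.1 kcal/mol gives 4.1 kcal/mol, 1.2 kcal/mol from the computed 5.3 kcal/mol: inside the count's margin of 2.0 kcal/mol. The class's rule, worked likewise: 19.2 kcal/mol less 14.9 kcal/mol gives 4.3 kcal/mol, 1.0 kcal/mol from the computed 5.3 kcal/mol, inside the class's margin of 1.0 kcal/mol; here the class's rule comes nearer; since the class's margin is the longer side of the class's range, a step beyond the end nearer the median can still lie inside that margin.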